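`CC(C)C[C:5](/[CH:7]=[CH:4]\[CH:3]=[CH2:2])=[C:8]=O`

Notes to self, drawing first: the isobutyl group sits on C5, right next to the ketene carbon C8, and the other reacting end, C2, is an unsubstituted methylene end of the chain: `CC(C)C[C:5](/[CH:7]=[CH:4]\[CH:3]=[CH2:2])=[C:8]=O>>CC(C)C[C:5]1=[CH:7][CH:4]=[CH:3][CH2:2][C:8]1=O`.

The step drawn here, read from left to right, is a six-electron ring closure of a dienylketene to a cyclohexa-2,4-dienone.

On the left stands one open-chain molecule, a ketene whose C5 also carries a diene arm running through C7, C4 and C3 out to C2. The C7-C4 double bond is drawn cis, with C5 and C3 on the same side of it. C8 is the central carbon of the ketene unit, double-bonded to C5 on one side and to oxygen on the other. On the right stands one cyclic ketone, and C8 is its carbonyl carbon. The product's ring has six members, all of them carbon.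

The new bond on the product side is C8-C2: it forms between the ketene carbon and the methylene end, and C2 is the saturated ring carbon on the right. Three double bonds of the left side are gone: C8-C5 drops to a single bond, C7-C4 drops to a single bond, and C3-C2 drops to a single bond. Two double bonds are new in their places: C5-C7 rises to a double bond, and C4-C3 rises to a double bond. The isobutyl group stands on the ring at C5, one of the carbons of the new C5-C7 double bond.

Energies, geometries and harmonic frequencies alike come from B3LYP-D3(BJ)/def2-SVP, gas phase; the class is one in which one molecule becomes another; for both reaction energies the reactant side's energy is taken off the product side's: a difference between the reactant and the product, each at its lowest located minimum. The electronic reaction energy of this step, -29.9 kcal/mol, becomes -28.1 kcal/mol with zero-point energy: the correction amounts to +1.8 kcal/mol. The correction is a change in zero-point energy, the energy that every vibration keeps even at absolute zero: as many molecules leave as entered, and what changes is how stiff the vibrations are. For the 14,077 computed steps of whatever class in which one molecule becomes another, the largest with 26 non-hydrogen atoms, around a median of 0.0 kcal/mol, four in five of the corrections lie from -0.9 kcal/mol to +1.8 kcal/mol; for a step whose class is not counted, that gives: the electronic reaction energy as it stands, margin 1.8 kcal/mol. The 127 steps counted for this class have their median correction at +1.8 kcal/mol, and four in five of the corrections lie between +1.6 kcal/mol and +2.3 kcal/mol; the step told here stands inside that range. The finer rule puts the reaction energy with zero-point energy of a further step of the class at its electronic reaction energy plus 1.8 kcal/mol, margin 0.5 kcal/mol (how far that range reaches from its median); a margin here is on the correction alone, not on the reaction energy's own accuracy. Worked on this step, the rule by the count of molecules keeps -29.9 kcal/mol; computed: -28.1 kcal/mol; 1.8 kcal/mol apart, inside the count's margin of 1.8 kcal/mol. The class's rule on this step: -29.9 kcal/mol plus 1.8 kcal/mol gives -28.1 kcal/mol, which is the computed value to the tenth; on this step the class's rule is the closer of the two.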